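The bonds to be made and broken are read from the labels of the reaction as drawn: `C[CH2:8][CH:3]=O.N[NH:2]N>>C[CH3:8].N[N:2](N)[CH:3]=O`. What changes in this step is this: a carbon-hydrogen bond forms, a carbon-nitrogen bond forms, a carbon-carbon bond breaks and a hydrogen-nitrogen bond breaks; the class of this step holds steps that start from two molecules, taken from a public data set and computed anew, that share one pattern of such changes with it. For the class it counts which bonds change and which of them share an atom, nothing else in the molecules; no member has more than 10 non-hydrogen atoms. Two bonds form, C8-H2 and C3-N2, and two break, N2-H2 and C8-C3. One reactant, `C[CH2:8][CH:3]=O`, is propanal, a chain of three carbons ending in an aldehyde group. C3 is the aldehyde carbon: it carries a double bond to oxygen, one hydrogen and the single bond to C8. C8 is the methylene carbon of the chain, and it also bears two hydrogens and the methyl group. The other reactant, `N[NH:2]N`, is triazane, a chain of three nitrogens joined by single bonds. N2 is the central nitrogen: it carries two amino groups and one hydrogen, H2. H2 is bonded to N2 in the reactants and to C8 in the products; C3 is bonded to C8 in the reactants and to N2 in the products. At the saddle point the reacting atoms C8, C3, N2 and H2 form a ring of four atoms. The new bonds give two molecules: `C[CH3:8]`, ethane, in which C8 now bears three hydrogens and the methyl group, and `N[N:2](N)[CH:3]=O`, in which N2 now bears two amino groups and a formyl group built on C3. B3LYP-D3(BJ)/def2-SVP for energies, geometries and harmonic frequencies alike, ideal gases at 298.15 K and 1 atm each; in this class two molecules meet at the saddle point, and barriers count from the separated molecules. To the electronic barrier are added the changes in zero-point energy and thermal enthalpy and the entropy term, which is minus the temperature times the change in entropy. +10.1 kcal/mol: that is the correction of this step, whose barrier is 50.3 kcal/mol in electronic energy and 60.4 kcal/mol in free energy. The entropy term alone comes to +12.6 kcal/mol: at the saddle point two molecules move as one unit, and free motion has turned into vibration. 88 of this class's steps give a median correction of +9.7 kcal/mol; their middle four fifths span +8.3 kcal/mol to +11.2 kcal/mol; the step told here lies inside that range. A margin of 1.5 kcal/mol around the electronic barrier plus 9.7 kcal/mol took in at least four in five of these steps: keep it for a further step. On this step the rule predicts 60.0 kcal/mol, the calculation finds 60.4 kcal/mol, 0.4 kcal/mol away, inside the margin. B3LYP-D3(BJ)/def2-SVP puts this step's electronic barrier too low: on the same geometries ωB97M-V/def2-TZVP gives 58.7 kcal/mol.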